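`[Rh+2:2]<-1<-2<-3<-4(<-[n:6]5c(-c6[cH:5]cc(s6)C)[n+](c6c(=O)n(c(=O)nc-6n5CCCC)C)[O-])([O:4]C(C(C)(C)C)=[O:1])<-[cH]5[cH-]1[cH]4[cH]3[cH]52`

The organic partner is a thiophene with a methyl group beside its sulfur, joined at the other carbon beside sulfur to a fused system of nitrogen rings that carries an oxide on a ring nitrogen, a butyl group, a methyl group and carbonyl groups, and it sits on Rh2 through the ring nitrogen N6. The step runs as follows: `[Rh+2:2]<-1<-2<-3<-4(<-[n:6]5c(-c6[cH:5]cc(s6)C)[n+](c6c(=O)n(c(=O)nc-6n5CCCC)C)[O-])([O:4]C(C(C)(C)C)=[O:1])<-[cH]5[cH-]1[cH]4[cH]3[cH]52>>[Rh+2:2]<-1<-2<-3<-4<-5([c:5]6cc(sc6-c6[n:6]5n(c5-c([n+]6[O-])c(=O)n(C)c(n5)=O)CCCC)C)(<-[cH]5[cH]1[cH]2[cH-]4[cH]53)<-[O:4]=C(C(C)(C)C)[OH:1]` Arrows in the drawing mark atoms through which ligands lend electrons to the metal, and arrows from neighbouring carbons stand for one side-on hold. At the start Rh2 holds cyclopentadienyl and pivalate. The carboxylate reaches Rh2 through O4, and O1 is its other oxygen. C5 is the thiophene carbon beside the carbon that carries the fused system, and H5 sits on it. At the start C5 is within reach of Rh2, a contact that is not drawn. The drawing shows a metalation of an aromatic carbon by rhodium, with the proton passed to a bound carboxylate. As drawn, Rh2-C5 and H5-O1 form, and C5-H5 breaks. The structures and energies come from OrbMol v2, which is a neural network potential.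

A blind forecast saw the structures, the kind of step and a remark on the starting form, and no number. The forecaster reasoned that the start already lay well along the path, with the chelate opened and the arene brought to the metal, leaving only the proton shift from C5 to O1 to pay for. The thienyl carbon seemed fairly electron-rich, helped a little by its methyl group, while the electron-poor fused ring made N6 a weak donor and left rhodium more electrophilic and the hydrogen more acidic. The bare cyclopentadienyl ring and pivalate, a reasonably strong internal base, pointed the same way, towards a low barrier. For the overall energy, the forecaster weighed some strain in the new metallacycle and the lost anionic bond of the carboxylate against a strong rhodium-aryl bond and the acid staying on through its carbonyl oxygen, and settled on slight exothermicity. The saddle was pictured as fairly synchronous and early to middle, with Rh2-C5 almost formed from the existing contact and the proton still nearer carbon than oxygen.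

OrbMol v2 aims to copy ωB97M-V/def2-TZVPD, and a small network trained at that level on similar steps corrected the electronic energies. The complex is a cation with one charge, treated without a counterion. The start is the form with one carboxylate arm free, and the cost of reaching it from the chelate is not counted. Zero-point energy is not part of the electronic energies, and a hydrogen moves in this step. Gas-phase electronic energy is meant, counted from the starting minimum. The computation shows a barrier that comes to 6.0 kcal/mol. One starting conformer underlies the barrier. Counted from the start, the final form is 16.0 kcal/mol lower. The same profile carries a barrier of 22.0 kcal/mol for the way back. Set against the forecast, the guess for the barrier, 7.0 kcal/mol, was 1.0 kcal/mol too high. For the end minus the start the forecast was -3.0 kcal/mol, 13.0 kcal/mol too high.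

The geometry follows the transfer along the path. At the start Rh2-C5 is 2.55 Å, at the saddle point 2.18 Å, at the end 2.01 Å. The forecast of 2.18 Å for Rh2-C5 in the transition structure met the computed value. C5-H5 is 1.08 Å at the start and 1.25 Å in the transition state. For C5-H5 in the transition structure the forecast was 1.33 Å, 0.08 Å too long. H5-O1 is 1.41 Å in the transition structure and 0.98 Å at the end. The angle C5-H5-O1 is 174° at the transition state. Around the metal, Rh2-N6 comes to 2.19 Å in the transition state, against 2.16 Å at the start and 2.16 Å at the end. Rh2-O4 goes from 2.04 Å through 2.06 Å in the transition state to 2.12 Å. The angle O4-Rh2-C5 is 98° at the saddle. The angle N6-Rh2-C5 goes from 77° at the transition state to 78° at the end.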